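On seeing the two reactants, `[H]/[N:7]=[CH:2]\C` and `C[CH2:5][NH:4][NH2:8]`, the forecaster thought of a group transfer inside a ring of reacting atoms. Read off the drawings, the job is plain enough. The products are `C[CH:2]([NH2:7])[CH2:5]C` and `[H]/[N:8]=[N:4]\[H]`. An ethyl group sits on N4 in the hydrazine and its carbon C5 is bonded to C2 in the amine product, so C5-N4 breaks and C5-C2 forms. H8 is on N8 in the reactant and on N7 in the product, so N8-H8 breaks and H8-N7 forms.

The forecaster reasoned that handing a saturated carbon from one centre to another in a cyclic array should be costly. It pictured C5 as roughly five-coordinate, and it thought that the carbon's directional orbital would overlap poorly with both partners at once. The barrier was therefore expected to be high. The forecaster assumed that counting from the separate reactants would take something off that figure.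

For the hydrogen, the forecaster argued that the imine nitrogen should be basic and that C2 would become a stronger electrophile once N7 carried the proton. It therefore expected H8 to sit mostly on N7 at the transition state, with a distance that would be close to a normal amine bond. The carbon shift was expected to be the dominant motion, with C5 held between N4 and C2 and both partial bonds expected to be long. With the hydrogen largely delivered and the bond from C5 to N4 expected to be strongly stretched, the forecaster judged that the transition state would be late.

The RGD1 data set reports no path followed from this saddle point at a DFT level; it assigned the saddle point to this reaction with a trained classifier. The saddle point and the energies are the set's: electronic energies at B3LYP-D3/TZVP in the gas phase, each side as the set optimised it, each molecule on its own. Ours, at B3LYP-D3(BJ)/def2-SVP on the set's geometries, are the bond orders (Wiberg, IAO basis) and the IAO charges.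

At the saddle point the reacting atoms form a ring of six atoms: C2, N7, H8, N8, N4 and C5. The new carbon-carbon contact is the natural thing to look at in that ring, and the optimised structure has C5-C2 at 2.69 Å at the transition state. On this distance: the forecast of 2.30 Å for C5-C2 is 0.39 Å shorter than the calculated value. The bond that C5 gives up comes next, and the geometry shows C5-N4 at 2.33 Å.

Now the hydrogen. The same structure places H8-N7 at 1.10 Å, with N8-H8 at 1.53 Å. The forecast of 1.12 Å for H8-N7 is 0.02 Å longer than the calculated value and counts as a hit.

Lengths alone do not tell a bench chemist how much bonding is there, so the bond orders are worth a look. For the two forming bonds, the bond order of C5-C2 at the transition state, 0.23, is smaller than that of H8-N7, 0.65. For the two breaking bonds, the bond order of N8-H8 at the transition state, 0.25, is smaller than that of C5-N4, 0.39. The two bonds that only change their order carry a bond order of 1.56 for N4-N8 at the transition state and a bond order of 1.57 for C2-N7.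

Expressed as shares of the change between reactant and product: C5-C2 has made 24% of its change in bond order, and H8-N7 has made 69% of its change in bond order. On the breaking side, C5-N4 has made 61% of its change in bond order, and N8-H8 has made 73% of its change in bond order. Setting the carbon-carbon bond against the hydrogen's new bond, at the transition state, C5-C2 is less advanced than H8-N7. Across the whole set, on average the four forming and breaking bonds stand at 57% of their change in bond order at the transition state, and the analysis assigns a synchronicity of 0.81 at the transition state. As for where the saddle point stands between the two sides, the blind forecast that the transition state would be late does not hold: the saddle point is central.

That leaves the energies. The balance between the two sides is a reaction energy that comes to 6.5 kcal/mol. For the back reaction the data set has a reverse barrier above the separate products that comes to 59.8 kcal/mol. In the forward direction the calculation gives a barrier above the separate reactants that comes to 66.3 kcal/mol. Against that figure, the blind forecast of 70.0 kcal/mol for the barrier lies 3.7 kcal/mol over the calculated value. A second calculation, at the more reliable ωB97M-V/def2-TZVP//B3LYP-D3(BJ)/def2-SVP and with each molecule at its lowest located minimum, gives this step a forward barrier of 77.6 kcal/mol.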